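The forecaster thought at once that this step would be a degenerate shift of a diene with two double bonds set apart by two saturated carbons. I go through the drawing myself before I follow that thought. The reactant is `C=CCCC(=C)c1ccco1`. With labels it reads `c1coc([C:6]([CH2:5][CH2:9][CH:3]=[CH2:7])=[CH2:4])c1`. The furan ring hangs on C6. C6 carries a methylene end, C4, by a double bond, and a methylene group, C5, by a single bond. C5 is joined to C9, C9 to C3, and C3 to the other methylene end, C7, by a double bond.

Now the product, `c1coc([C:6](=[CH2:5])[CH2:4][CH2:7][CH:3]=[CH2:9])c1`. I compare atom by atom. C7-C4 forms. C9-C5 breaks. C3-C9 rises to a double bond. C5-C6 rises to a double bond. C7-C3 drops to a single bond. C6-C4 drops to a single bond. The furan ring still hangs on C6. Without labels, the product is written exactly as the reactant is. The reacting atoms are C4, C6, C5, C9, C3 and C7, and at the saddle point they form a ring of six atoms in the boat shape.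

Back to the forecast. The forecaster reasoned that reactant and product would be equal in energy, being the same molecule. It reasoned that the saddle point should therefore lie midway in the reorganisation of the bonds. The guess for its position was central. The forecaster expected the forming and the breaking contact to be of nearly equal length, and it gave both the same value.

Then the substituent. The forecaster argued that a conjugating ring on the middle atom of one allyl unit would favour some diyl character. It pictured radical-like density on C6 and on C3 that could spread into the furan ring. The forecaster expected this to shorten both partial bonds and to bring the barrier down somewhat.

Then the shape. The forecaster judged that the boat should cost more than a chair, with the two allyl units eclipsed and C6 and C3 pushed close. It thought that a boat would also be somewhat looser than a chair. The forecaster weighed the two effects against each other and guessed one barrier and one common length from that balance.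

Now I turn to the calculation, geometry before anything else. I start with the new contact between the two methylene ends. The optimised saddle point has C7-C4 at 2.13 Å at the transition state. On this distance, the forecast of 2.06 Å for C7-C4 was 0.07 Å too short, which counts as a hit. For scale, the finished bond appears as C7-C4 at 1.55 Å at the product end of the path.

Next, the bond between the two methylene groups that has to go. It starts as C9-C5 at 1.55 Å at the reactant end of the path. At the top of the path the calculation finds C9-C5 at 2.14 Å at the transition state. The forecast of 2.06 Å for C9-C5 was 0.08 Å too short, which counts as a hit.

How far along is each bond? I need a convention here: charges are IAO charges and bond orders are Wiberg bond orders in the IAO basis, at B3LYP-D3(BJ)/def2-SVP. The two partial bonds carry a bond order of 0.46 for C7-C4 at the transition state and a bond order of 0.45 for C9-C5. The allyl unit with the furan ring shows a bond order of 1.39 for C5-C6 and a bond order of 1.38 for C6-C4. The other allyl unit shows a bond order of 1.46 for C3-C9 and a bond order of 1.44 for C7-C3. In terms of progress, C7-C4 has made 47% of its change in bond order, and C9-C5 has made 55% of its change in bond order. I also note that on average the two forming and breaking bonds stand at 51% of their change in bond order. As for where the saddle point lies along the way, the blind forecast that the transition state would be central holds: the transition state is central.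

What remains is the energy. The convention comes before the value: barriers are counted from the minimum at the reactant end of the path; unless something else is named they are given in electronic energy, in the gas phase, at ωB97X-D/def2-SVP//B3LYP-D3(BJ)/def2-SVP. Between the two ends, the computed path leaves a reaction energy in electronic energy between the minima at the two ends of the path at ωB97X-D/def2-SVP//B3LYP-D3(BJ)/def2-SVP in the gas phase that comes to 0.1 kcal/mol. Also, the path has a single stage. The climb to the boat saddle point comes out as a barrier in electronic energy above the minimum at the reactant end of the path at ωB97X-D/def2-SVP//B3LYP-D3(BJ)/def2-SVP in the gas phase that comes to 44.4 kcal/mol. Set against that height, the blind forecast of 38.0 kcal/mol for the barrier in electronic energy above the minimum at the reactant end of the path at ωB97X-D/def2-SVP//B3LYP-D3(BJ)/def2-SVP in the gas phase was 6.4 kcal/mol too low.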